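`CC[S+:9]([CH2:3][CH3:5])[CH-:1]c1ccccc1>>[CH2:5]=[CH2:3].CC[S:9][CH2:1]c1ccccc1`

`CC[S+:9]([CH2:3][CH3:5])[CH-:1]c1c(F)c(F)c(F)c(F)c1F>>[CH2:5]=[CH2:3].CC[S:9][CH2:1]c1c(F)c(F)c(F)c(F)c1F`

The two reactions shown share their class: either one, taken from left to right as drawn, is an alpha',beta elimination of a free sulfonium ylide over five centres, the ylide carbon taking the beta hydrogen, giving an alkene and a sulfide.

The two drawings differ in one group: the phenyl member has a phenyl ring on C1, and the pentafluorophenyl member has a pentafluorophenyl ring there, with fluorine in place of all five ring hydrogens. On the left-hand side of each reaction stands one molecule, the ylide. S9 carries the formal positive charge and has three carbons on it: those of an ethyl group, C3 of a second ethyl group, and C1. C1 carries the formal negative charge, one hydrogen and the ring. The second ethyl group is made of C3 and C5, and H5 is one of the hydrogens on C5. On the right-hand side stand two molecules: ethene, made of C3 and C5, and an uncharged sulfide, in which S9 links the remaining ethyl group to C1. The bond changes are the same for both members. H5-C1 forms, and C1 now carries two hydrogens. H5-C5 breaks. C3-S9 breaks. C5-C3 rises to a double bond. The formal charges on S9 and C1 are gone. The changed group sits on C1 on both sides, bonded straight to an atom whose bonds change. The pentafluorophenyl member's fluorines sit further off, on ring carbons. On the right-hand side the ring belongs to the sulfide.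

Both reaction energies are defined alike: the difference between the separate, relaxed molecules of the two sides, with the left-hand side subtracted; the structures of reactants and products were optimised once, in the gas phase, and both media use them; two reaction energies within 1.0 kcal/mol of each other are too close to call; otherwise the more negative one is named as the lower; what is compared throughout is the electronic reaction energy at B3LYP-D3(BJ)/def2-SVP.

In the gas phase, -20.7 kcal/mol is computed as the reaction energy of the phenyl member, -18.5 kcal/mol as that of the pentafluorophenyl member; the difference comes to 2.2 kcal/mol, and the lower value belongs to the phenyl member.

Taken in a conductor-like polarizable continuum model of acetonitrile, the reaction energy is -17.9 kcal/mol in the phenyl member's case and -16.4 kcal/mol in the pentafluorophenyl member's: a difference of 1.5 kcal/mol, and the phenyl member lies lower.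

The difference, the pentafluorophenyl member's reaction energy less the phenyl member's, is itself a reaction energy: that of a formal exchange, the pentafluorophenyl member's reaction run forwards and the phenyl member's run backwards.

From the gas phase to the conductor-like model of acetonitrile, +2.8 kcal/mol is the shift of the phenyl member's reaction energy and +2.1 kcal/mol that of the pentafluorophenyl member's; the difference reads +2.2 kcal/mol in the gas phase and +1.5 kcal/mol in the conductor-like model of acetonitrile and so changes by 0.7 kcal/mol.

For this class the count runs over 45 pairs, which draw on 38 reactions: one reaction energy shifts by 0.8 kcal/mol and a pair's difference by 0.5 kcal/mol (median sizes); in eight pairs out of ten the difference changes by 1.0 kcal/mol at most; for the 33 pairs that can be ranked in the gas phase, the ranking in the conductor-like model of acetonitrile is the same in 32, reversed in none and too close to call in 1; the pairs counted for the class include this pair.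

Looking ahead to the next pair of this class, carry the difference in the gas phase over unchanged; eight times out of ten the difference in the conductor-like model of acetonitrile lies within 1.0 kcal/mol of that; in 32 of the 33 ranked pairs the lower member stays the same; for a single reaction energy the median shift is 0.8 kcal/mol: above a difference's 0.5 kcal/mol, yet under twice that; agreement between the two settings is counted; the accuracy of the continuum model is a separate matter.

Held against that rule, this pair's difference changes by 0.7 kcal/mol, within the rule's 1.0 kcal/mol; in the gas phase as in the conductor-like model of acetonitrile, the lower reaction energy belongs to the phenyl member.

How often such an estimate holds was counted on some computed cases of the class; for further cases it may hold less often.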